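In this case the forecaster worked from the drawn structures, the list of bonds that change, the level and the medium, and it saw no number of the calculation. The step as drawn is `COC(=O)[c:4]1[cH:5][cH:8]oc(=O)[cH:6]1.C[C:9]#[CH:1]>>COC(=O)[C:4]1=[CH:5][C@@H:8]2OC(=O)[C@H:6]1[CH:1]=[C:9]2C`. As drawn, from left to right, this step is a Diels-Alder reaction of a 2-pyrone with an alkyne. Partner A is `COC(=O)[c:4]1[cH:5][cH:8]oc(=O)[cH:6]1`, which bears C4, C5, C6 and C8, and partner B is `[CH:1]#[C:9]C`, which bears C1 and C9. In the ring of partner A, C6 stands beside the ring carbonyl carbon and C8 stands beside the ring oxygen. The ester group stands on C4, and the methyl group of partner B stands on C9. Two bonds form, C6-C1 and C8-C9, and a bicyclic lactone results.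

The forecaster reasoned that the lactone carbonyl and the ester group would make partner A the acceptor and partner B a weak donor. It reasoned that the methyl group would push electron density toward C1 and that C1 should reach for C6, which it took, probably wrongly, as the most electron-poor terminus; that is more likely C8. The forecaster judged C8 to be the less electrophilic terminus because the ring oxygen would donate into it, but this reason is mistaken, as that donation enriches C5 and C6 rather than C8. On the forecaster's premises, C6-C1 should be the shorter bond at the transition state, and C8-C9 should stay clearly longer. The forecaster reasoned that propyne would be a poor partner and that its rigid linear framework would have to bend at a cost. It thought that partner A would have only weak ring delocalization to give up and that the ester group should help the pairing. From these costs and aids the forecaster inferred a single value for the barrier. The forecaster judged that a concerted reorganization would place the transition state midway between reactants and product.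

The optimised saddle point has a C6-C1 distance of 2.16 Å at the transition state. The forecast of 2.15 Å for C6-C1 is 0.01 Å shorter than the calculated value and counts as a hit. The second forming bond comes out with a C8-C9 distance of 2.31 Å. The forecast of 2.55 Å for C8-C9 is 0.24 Å longer than the calculated value. For scale, the product end of the path carries a C6-C1 distance of 1.53 Å at the product end of the path and a C8-C9 distance of 1.53 Å.

The bond orders are of Wiberg's kind, in the IAO basis and the charges are IAO charges, at B3LYP-D3(BJ)/def2-SVP. Along the path the bonds change in one stage. The two new bonds show a bond order of 0.36 for C6-C1 at the transition state and a bond order of 0.29 for C8-C9. Within the ring of partner A the calculation has a bond order of 1.38 for C4-C5, a bond order of 1.34 for C6-C4 and a bond order of 1.42 for C5-C8. The alkyne bond of partner B stands at a bond order of 2.45 for C1-C9. C6-C1 has covered 37% of the way to its product bond order, and C8-C9 has covered 30% of the way to its product bond order. On average the two forming bonds stand at 34% of their change in bond order. On the position of the saddle point along the path, the blind forecast that the transition state would be central does not hold: the transition state is early.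

In the frontier orbitals, the gap from the HOMO of partner A to the LUMO of partner B at B3LYP-D3(BJ)/def2-SVP, 8.2 eV, is larger than the gap from the HOMO of partner B to the LUMO of partner A at B3LYP-D3(BJ)/def2-SVP, 4.7 eV. As for charge, partner A has taken up 0.04 e of charge at the transition state, and partner B has given up 0.04 e of charge at the transition state.

Energies enter at this point. The level is M06-2X/def2-TZVP//B3LYP-D3(BJ)/def2-SVP in the gas phase and the energies are given in electronic energy, unless something else is named; a barrier is counted from the separated molecules. Bringing each molecule into its saddle-point geometry has a price, and the electronic distortion energy of partner B at B3LYP-D3(BJ)/def2-SVP in the gas phase, 13.3 kcal/mol, is smaller than that of partner A, 18.8 kcal/mol. Against that price stands an electronic interaction energy of -13.7 kcal/mol between the two distorted partners at the transition state at B3LYP-D3(BJ)/def2-SVP in the gas phase. Across the whole step the calculation gives a -35.2 kcal/mol reaction energy in electronic energy between the separate, relaxed molecules of the two sides at M06-2X/def2-TZVP//B3LYP-D3(BJ)/def2-SVP in the gas phase. The climb comes out as a barrier of 18.5 kcal/mol in electronic energy above the separated molecules at B3LYP-D3(BJ)/def2-SVP in the gas phase. The reference figure for the same climb is a barrier of 22.8 kcal/mol in electronic energy above the separated molecules at M06-2X/def2-TZVP//B3LYP-D3(BJ)/def2-SVP in the gas phase. The blind forecast of 27.0 kcal/mol for the barrier in electronic energy above the separated molecules at M06-2X/def2-TZVP//B3LYP-D3(BJ)/def2-SVP in the gas phase lies 4.2 kcal/mol over the calculated value.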